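Here is the problem we put on the board: `[H]/N=[CH:4]/[CH:1](O)/[C:8](N)=[CH:7]\C>>[H]/N=[CH:4]/[CH:7](C)/[C:8](N)=[CH:1]\O`. How high is the barrier of this step, and what is its reaction energy? On the convention of the answer: energies are given in electronic energy at B3LYP-D3/TZVP in the gas phase, unless something else is named, and a barrier is counted from the reactant as the data set optimised it on its own. The saddle point and the energies, at B3LYP-D3/TZVP, come from the RGD1 data set, which assigned the saddle point to this reaction with a trained classifier and reports no path followed from it at a DFT level; ours, on the data set's geometries, are the bond orders and charges, at B3LYP-D3(BJ)/def2-SVP.

We begin with the two drawn structures. In the reactant, C4 is the imine carbon, and it is bonded to C1, the carbon that bears the hydroxyl group. C1 is bonded to C8, which carries the amino group, and C8 is double-bonded to C7, the carbon with the methyl group. In the product, C4 is bonded to C7, and the double bond is drawn between C8 and C1. So the imine carbon has changed partners across a three-carbon unit. The bond C4-C7 forms. The bond C1-C4 breaks. C1-C8 rises to a double bond, and C8-C7 drops to a single bond.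

What kind of transition state does that ask for? The reacting atoms are C4, C1, C8 and C7, and we count them as a ring of four atoms, with C4 facing C8 across it.

How do the two bonds to C4 stand at the saddle point? For their lengths the calculation gives C4-C7 at 1.86 Å and C1-C4 at 1.86 Å at the transition state. Before we speak of bond orders we fix the terms: by bond order is meant the Wiberg bond order in the IAO basis, by charge the IAO charge, at B3LYP-D3(BJ)/def2-SVP on the data set's geometries. For the pair at C4 the calculation then gives a bond order of 0.54 for C4-C7 at the transition state and a bond order of 0.53 for C1-C4. Counted as shares of the change between reactant and product, C4-C7 has made 54% of its change in bond order, and C1-C4 has made 46% of its change in bond order.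

What has become of the three-carbon unit that C4 spans? Along it the calculation finds a bond order of 1.11 for C1-C8 and a bond order of 1.13 for C8-C7.

Where does the saddle point stand between the two sides? The calculation's reply is that on average the two forming and breaking bonds stand at 50% of their change in bond order, and this is a central transition state.

Does charge gather on the carbon that changes partners, or on either of the two carbons it is held by? The calculation puts a charge of 0.08 e on C4 at the transition state, a charge of -0.01 e on C1 and a charge of -0.18 e on C7.

Now the question we came for: how high is this four-atom ring in energy? The calculation gives a barrier in electronic energy at B3LYP-D3/TZVP in the gas phase (above the reactant as the data set optimised it on its own) that comes to 74.3 kcal/mol.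

How do the two sides compare, an amino-substituted double bond with a methyl group at its end against one with a hydroxyl group there? For that the calculation gives a 4.8 kcal/mol reaction energy in electronic energy at B3LYP-D3/TZVP in the gas phase (between the molecules of the two sides, each as the data set optimised it on its own).

And for the way back, the calculation gives a reverse barrier in electronic energy at B3LYP-D3/TZVP in the gas phase (above the product as the data set optimised it on its own) that comes to 69.4 kcal/mol.

The answer: a barrier of 74.3 kcal/mol in electronic energy at B3LYP-D3/TZVP in the gas phase (above the reactant as the data set optimised it on its own); a reaction energy of 4.8 kcal/mol in electronic energy at B3LYP-D3/TZVP in the gas phase (between the molecules of the two sides, each as the data set optimised it on its own).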